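I start with what is drawn. The open chain is `C/[CH:7]=[C:5](O)\[C:8](C)=[C:1](/N)O`. C1 carries an amino group and a hydroxyl group. C8, its neighbour, carries a methyl group. C5 carries a hydroxyl group, and C7 at the other end carries a methyl group and one hydrogen. The chain runs C1, C8, C5, C7, with double bonds at both ends of it.

The ring is `C[C@H:7]1[C:5](O)=[C:8](C)[C@@:1]1(N)O`. I compare the two drawings. C1-C7 forms. C1-C8 drops to a single bond. C5-C8 rises to a double bond. C5-C7 drops to a single bond. So the two chain ends join, four atoms make the ring, and one double bond remains inside it. C1 and C7 both end up with four single bonds and a fixed configuration.

What would one expect without any number? The forecaster reasoned that a small ring made from a conjugated chain should be much less stable than the open form. It thought that the amino and hydroxyl groups on C1 would give up their conjugation with the chain once C1 is saturated. From that, the forecaster expected a late transition state, with the chain ends already close at the top. The forecaster reasoned that the lost conjugation should keep the barrier high, and it expected the two groups on C1 to bring little relief. The forecaster argued that only one bond forms, through a single twisting motion of the chain ends, so the path should run in one stage.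

Now I walk the path. I fix my conventions before I quote anything: unless something else is named, an energy here is an electronic energy at B3LYP-D3(BJ)/def2-SVP in the gas phase, and a barrier is counted from the minimum at the reactant end of the path. Also, bond orders are Wiberg bond orders in the IAO basis and charges are IAO charges.

I watch the gap between the chain ends. In the calculation, at 1% of the stretch of the path in which the bonds change the electronic energy at B3LYP-D3(BJ)/def2-SVP in the gas phase is 25.8 kcal/mol above the minimum at the reactant end of the path, with C1-C7 at 2.78 Å (bond order 0.09).

Where does the top lie? The calculation says that the transition state lies at 54% of the stretch of the path in which the bonds change. On the position: the blind forecast that the transition state would be late does not hold: judged by how far the bond changes have come, the transition state is central.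

How high is the top? The calculation gives a 39.8 kcal/mol barrier in electronic energy above the minimum at the reactant end of the path at B3LYP-D3(BJ)/def2-SVP in the gas phase. A second energy on the same geometry gives a 42.0 kcal/mol barrier in electronic energy above the minimum at the reactant end of the path at ωB97M-V/def2-TZVP//B3LYP-D3(BJ)/def2-SVP in the gas phase. On the height: the blind forecast of 40.0 kcal/mol for the barrier in electronic energy above the minimum at the reactant end of the path at B3LYP-D3(BJ)/def2-SVP in the gas phase came out 0.2 kcal/mol too high, which counts as a hit.

I want to know where the new bond stands relative to that top. By the calculation, C1-C7 is half changed at 61% of the stretch of the path in which the bonds change.

I move on to the product side and look at the same two carbons again. There, at 96% of the stretch of the path in which the bonds change the electronic energy at B3LYP-D3(BJ)/def2-SVP in the gas phase is 23.6 kcal/mol above the minimum at the reactant end of the path, with C1-C7 at 1.74 Å (bond order 0.82).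

One question is left, the shape of the whole path. On that: the blind forecast that the path would run in one stage holds: the path runs in one stage.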